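In `C[O:4][C:6](C)(C)[CH:7](N)[CH:1](C)O>>C[O:4][CH:7](N)[C:6](C)(C)[CH:1](C)O` three carbons in a row carry the groups that matter: C6 bears a methoxy group through O4 and two methyl groups, C7 bears an amino group and one hydrogen, and C1 bears a hydroxyl group, a methyl group and one hydrogen. The steps of one class all share one pattern of changing bonds between the same elements; in this step a carbon-carbon bond forms, a carbon-oxygen bond forms, a carbon-carbon bond breaks and a carbon-oxygen bond breaks; the members are steps that start from one molecule, taken from two public data sets and computed anew. Membership goes by the changing bonds and by which of them share an atom, not by what else the molecule bears; the largest member has 10 non-hydrogen atoms.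

What kind of molecule is the reactant? It is one open chain, uncharged, with no ring and no multiple bond. Every carbon in it is saturated, and its three heteroatoms are one nitrogen and two oxygens.

Which bonds change? C7-C1 breaks. C6-O4 breaks. C6-C1 forms. C7-O4 forms. All four changes lie among the atoms C1, C6, C7 and O4, and C6 and C7 are bonded to each other at the start.

What shape do the reacting atoms take on the way across? At the saddle point C1, C6, C7 and O4 form a ring of four atoms, and the two bonds that break and the two bonds that form are the four sides of that ring.

What is new in the product? C7 now bears the amino group and O4 on one carbon, next to its hydrogen. C6 now stands between C7 and C1, with four carbon neighbours and no oxygen. The product is again an open chain.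

The geometries come from B3LYP-D3(BJ)/def2-SVP; the barriers, electronic energies in the gas phase, count from the minimum at the reactant end of the path. This step's barrier reads 75.9 kcal/mol at B3LYP/def2-SVP and 74.7 kcal/mol at B3LYP-D3(BJ)/def2-SVP, a move by -1.2 kcal/mol. For that change the class's median is -0.6 kcal/mol over 95 steps computed alike; eight of ten lie between -1.2 kcal/mol and 0.0 kcal/mol; this step lies at the lower edge of that span. For a next step of this class computed alike, add the class's median to its barrier at B3LYP/def2-SVP and allow 0.6 kcal/mol either way for the barrier at B3LYP-D3(BJ)/def2-SVP: eight of ten or more of the counted steps lay inside. For this step the sum of 75.9 kcal/mol and the median is 75.3 kcal/mol; the barrier at B3LYP-D3(BJ)/def2-SVP is 74.7 kcal/mol, 0.6 kcal/mol away, within the allowance; without the median the distance is 1.2 kcal/mol. This step is one of the 95 steps counted. This step's barrier is better taken from ωB97M-V/def2-TZVP, which on the same geometries gives 85.6 kcal/mol.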